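What barrier and what transition state does the step `F[C:3]([CH:6]=[CH2:2])=[CH2:7].CN(C)C(=O)C[CH:4]=[O:9]>>CN(C)C(=O)C[C@@H:4]1[CH2:7][C:3](F)=[CH:6][CH2:2][O:9]1` have? The forecaster could see the structures, the bonds that change, the level of theory, the medium and what was asked; it could see no number of the calculation. As drawn, from left to right, this step is a hetero-Diels-Alder reaction of a diene with a heterodienophile. Partner A is `[CH2:2]=[CH:6][C:3](=[CH2:7])F`, which bears C2, C3, C6 and C7, and partner B is `CN(C)C(=O)C[CH:4]=[O:9]`, which bears C4 and O9. In partner A, C3 bears the fluorine, it is joined to C7 by a double bond and to C6 by a single bond, and C6 is joined to C2 by a double bond. In partner B, C4 is joined to O9 by a double bond and bears a hydrogen and a methylene link to the dimethylamide group. Two bonds form, C7-C4 and C2-O9, and they close a ring of six atoms in the product `CN(C)C(=O)C[C@@H:4]1[CH2:7][C:3](F)=[CH:6][CH2:2][O:9]1`. C3-C6 rises to a double bond, while C7-C3, C6-C2 and C4-O9 each drop to a single bond.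

The forecaster reasoned that fluorine on C3 would act as a weak lone-pair donor and make C7 the best nucleophilic end of the diene. It reasoned that C4 would be the electrophilic end of the carbonyl, so C7-C4 should be the bond furthest along. The forecaster thought that O9 would be the less reactive end and that C2-O9 would stay clearly the longer of the two forming bonds. The forecaster expected a large gap between the filled orbital of the diene and the empty orbital of the carbonyl, with no acid catalyst and no strong acceptor on the carbonyl. It expected that gap to keep the barrier up, and it expected the fluorine to help only slightly. The forecaster concluded that the transition state would be central.

Now to the transition state itself. It is endo, and its reacting atoms form a ring of six atoms. The saddle point carries a single imaginary frequency of 562i cm-1, and the path runs in one stage. Of the stretching of the two forming bonds in the imaginary mode, C7-C4 makes up 70%.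

The next question is the length of each forming bond. The optimised structure has a C7-C4 distance of 1.99 Å at the transition state, on the way to a C7-C4 distance of 1.54 Å at the product end of the path. The blind forecast of 2.05 Å for C7-C4 at the transition state was 0.06 Å too long, which counts as a hit. The oxygen end of the ring comes next, with a C2-O9 distance of 2.08 Å, on the way to a C2-O9 distance of 1.41 Å at the product end of the path. For this bond, the blind forecast of 2.38 Å for C2-O9 at the transition state was 0.30 Å too long.

For what comes now, the charges are IAO charges and the bond orders are of Wiberg's kind, in the IAO basis, at B3LYP-D3(BJ)/def2-SVP. How far have the bonds come at the saddle point? The forming bonds stand as C7-C4 with a bond order of 0.50 at the transition state and C2-O9 with a bond order of 0.33. Among the bonds that shift, the calculation has C3-C6 with a bond order of 1.35 and C7-C3 with a bond order of 1.35. Beside these stand C6-C2 with a bond order of 1.51 and C4-O9 with a bond order of 1.42. C7-C4 stands at 50% of its change in bond order, and C2-O9 stands at 33% of its change in bond order. The two forming bonds have made 42% of their change in bond order on average, with a synchronicity of 0.80 at the transition state. At the transition state, C7-C4 is further along than C2-O9. As to the place of the transition state on the path, the blind forecast that the transition state would be central holds: the transition state is central. Charge passes between the molecules at this point: partner A has given up 0.22 e of charge at the transition state, and partner B has taken up 0.22 e of charge at the transition state.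

That leaves the energies. Here, unless something else is named, barriers are counted from the separated molecules and given in electronic energy, in the gas phase, at ωB97M-V/def2-TZVP//B3LYP-D3(BJ)/def2-SVP. Over the whole step the calculation gives a reaction energy that comes to -28.9 kcal/mol in electronic energy between the separate, relaxed molecules of the two sides at ωB97M-V/def2-TZVP//B3LYP-D3(BJ)/def2-SVP in the gas phase. The cost of reaching the saddle point can be split by partner: the 26.0 kcal/mol of electronic energy to distort partner A, the 14.7 kcal/mol of electronic energy to distort partner B and the electronic interaction energy of -22.6 kcal/mol between them add up to the barrier of 18.1 kcal/mol in electronic energy above the separated molecules at B3LYP-D3(BJ)/def2-SVP in the gas phase. For the height asked about, the computed result is a barrier that comes to 23.3 kcal/mol in electronic energy above the separated molecules at ωB97M-V/def2-TZVP//B3LYP-D3(BJ)/def2-SVP in the gas phase. The blind forecast of 27.0 kcal/mol for the barrier in electronic energy above the separated molecules at ωB97M-V/def2-TZVP//B3LYP-D3(BJ)/def2-SVP in the gas phase was 3.7 kcal/mol too high.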